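Read the groups around the reacting atoms straight off the drawing: `CC[S:5]([CH2:8][CH3:1])=[N:7]S(=O)(=O)c1ccccc1F>>[CH2:1]=[CH2:8].CC[S:5][NH:7]S(=O)(=O)c1ccccc1F`. The step drawn here, read from left to right, is a syn elimination of a sulfilimine over five centres, the nitrogen taking the beta hydrogen, giving an alkene and a sulfenamide. What does S5 carry in the reactant? Two ethyl groups and a double bond to N7, and the drawing marks no formal charge on either atom. One of those ethyl groups holds the labelled carbons: its methylene carbon C8 is bound to S5, and its methyl carbon C1 has H1 among its three hydrogens. C8 bears two hydrogens and its bonds to S5 and C1. And what sits on N7? Apart from S5, it bears a sulfonyl group and no hydrogen. The sulfonyl sulfur holds two oxygens and a phenyl ring, and that ring has a fluorine on the carbon next to the one bound to the sulfonyl sulfur. Which bonds change? H1-C1 breaks and H1-N7 forms, and C8-S5 breaks in the same step. C1-C8 rises to a double bond. What is new in the products? The alkene `[CH2:1]=[CH2:8]` has that double bond, with C1 and C8 each bearing two hydrogens. In the sulfenamide `CC[S:5][NH:7]S(=O)(=O)c1ccccc1F`, N7 now bears the former H1 and the sulfonyl group, and S5 is joined to N7 by a single bond where the reactant has a double one. Besides N7, S5 now bears the ethyl group that carries no label. The class here is one where one molecule passes through the saddle point; the barriers stand above the reactant at its lowest located minimum, and B3LYP-D3(BJ)/def2-SVP supplied energies, geometries and harmonic frequencies, for an ideal gas at 298.15 K and 1 atm. To the electronic barrier are added the changes in zero-point energy and thermal enthalpy and the entropy term, which is minus the temperature times the change in entropy. For this step the calculation gives 22.9 kcal/mol in electronic energy and 19.4 kcal/mol in free energy: its correction is -3.5 kcal/mol. The class is counted over 95 steps: their median correction is -3.6 kcal/mol, and four in five of them fall between -4.2 kcal/mol and -3.1 kcal/mol; the step told here lies inside that range. Once 3.6 kcal/mol was taken off, the electronic barrier came within the margin, 0.6 kcal/mol, of the barrier in free energy in at least four of five counted steps; estimate a further step likewise. What the median correction gives here, 19.3 kcal/mol, misses the computed 19.4 kcal/mol by 0.1 kcal/mol: inside the margin. On the same geometries the more reliable ωB97M-V/def2-TZVP gives this step an electronic barrier of 34.2 kcal/mol.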